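Student: How high is the barrier of this step, when one saddle point can be quoted with several different numbers?

Tutor: Start with the drawing: `CS[c:4]1o[cH:1][cH:8][cH:5]1.c1cc(C[CH:6]=[O:3])co1>>CS[C@@:4]12O[C@@H:1]([CH:8]=[CH:5]1)[C@@H:6](Cc1ccoc1)[O:3]2`. In the ring of `CS[c:4]1[cH:5][cH:8][cH:1]o1`, C4 carries the methylthio group and sits next to the ring oxygen. C1 is the other carbon next to that oxygen, and it carries a hydrogen. In `[O:3]=[CH:6]Cc1ccoc1`, the aldehyde carbon C6 carries a methylene group that links it to a second furan ring, and O3 is its carbonyl oxygen. Two bonds form, C1-C6 and C4-O3. C6-O3 drops to a single bond, C1-C8 and C5-C4 drop to single bonds, and C8-C5 rises to a double bond. The step drawn here, read from left to right, is a hetero-Diels-Alder reaction of a diene with a heterodienophile. The transition state is endo, and the reacting atoms form a ring of six atoms.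

The forecaster reasoned that the methylthio group would push electron density toward C1, and it reasoned that C1 would then reach for the electrophilic carbon C6. The forecaster reasoned that the furan ring would give up its ring stabilisation, and it reasoned that the strong carbonyl pi bond would be sacrificed as well. The forecaster thought a carbonyl would be a poor partner without a catalyst, and it expected these costs to weigh heavily on the barrier. The forecaster reasoned that the new carbon-oxygen bond and the monothio-orthoester centre at C4 should roughly pay for those losses, and it expected the product to lie slightly below the reactants.

Now we need a convention for the count. The setting, unless another is named: electronic energy, ωB97M-V/def2-TZVP//B3LYP-D3(BJ)/def2-SVP, the gas phase, with a barrier measured from the separated molecules. For this saddle point the calculation gives a barrier of 19.4 kcal/mol at ωB97M-V/def2-TZVP//B3LYP-D3(BJ)/def2-SVP in the gas phase, in electronic energy, above the separated molecules. The blind forecast of 26.0 kcal/mol for the barrier in electronic energy above the separated molecules at ωB97M-V/def2-TZVP//B3LYP-D3(BJ)/def2-SVP in the gas phase turned out 6.6 kcal/mol too high.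

Next comes the starting point. The two molecules can also meet as a complex, and that minimum is a zero of its own. The same saddle point then carries a barrier of 24.7 kcal/mol at ωB97M-V/def2-TZVP//B3LYP-D3(BJ)/def2-SVP in the gas phase, in electronic energy, above the complex of the two partners. The two zeros can also be compared at the level that made the geometries. There, counted from the complex of the two partners the barrier in electronic energy at B3LYP-D3(BJ)/def2-SVP in the gas phase is 8.0 kcal/mol higher than counted from the separated molecules. The depth of the complex is no sharp number here: in a double-zeta basis close partners borrow each other's basis functions, and that lowers both the complex and the transition state by a few kcal/mol against the separated molecules.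

The level of theory is the other thing that varies here, while the geometries stay as they are. With the saddle point and the minima on both sides kept as optimised at B3LYP-D3(BJ)/def2-SVP, the barrier in electronic energy above the separated molecules in the gas phase comes to 16.5 kcal/mol at B3LYP-D3(BJ)/def2-SVP, 21.7 kcal/mol at M06-2X/def2-TZVP, 19.9 kcal/mol at ωB97X-D/6-311+G(d,p), 18.4 kcal/mol at ωB97X-D/def2-SVP and 19.4 kcal/mol at ωB97M-V/def2-TZVP. Against the geometry's own level, from B3LYP-D3(BJ)/def2-SVP to M06-2X/def2-TZVP//B3LYP-D3(BJ)/def2-SVP the barrier, counted from the separated molecules, rises by 5.2 kcal/mol; both barriers are in electronic energy in the gas phase. Likewise, from B3LYP-D3(BJ)/def2-SVP to ωB97X-D/6-311+G(d,p)//B3LYP-D3(BJ)/def2-SVP the barrier, counted from the separated molecules, rises by 3.4 kcal/mol; both barriers are in electronic energy in the gas phase. Finally, from B3LYP-D3(BJ)/def2-SVP to ωB97X-D/def2-SVP//B3LYP-D3(BJ)/def2-SVP the barrier, counted from the separated molecules, rises by 1.9 kcal/mol; both barriers are in electronic energy in the gas phase.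

Where does the step lead? The two sides differ by a 0.2 kcal/mol reaction energy at ωB97M-V/def2-TZVP//B3LYP-D3(BJ)/def2-SVP in the gas phase, in electronic energy, between the separate, relaxed molecules of the two sides. On the overall balance, the blind forecast of -3.0 kcal/mol for the reaction energy in electronic energy between the separate, relaxed molecules of the two sides at ωB97M-V/def2-TZVP//B3LYP-D3(BJ)/def2-SVP in the gas phase turned out 3.2 kcal/mol too low. The path's own ends show a 7.1 kcal/mol reaction energy at ωB97M-V/def2-TZVP//B3LYP-D3(BJ)/def2-SVP in the gas phase, in electronic energy, between the minima at the two ends of the path. The geometry's own level gives a 13.9 kcal/mol reaction energy at B3LYP-D3(BJ)/def2-SVP in the gas phase, in electronic energy, between the minima at the two ends of the path.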